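A: The forecaster could see the structures, the bonds that change, the level and the medium; it could see none of the calculated numbers.

B: Show me the step.

A: `[CH2:5](CCC[N:7]1C[C@H](C[C@H]1/C=C/c1ccno1)SC1=C(C(=O)O)N2C([C@H]([C@@H](C)O)[C@H]2[C@H]1C)=O)[Br:2]>>N12C(=O)[C@H]([C@H](O)C)[C@H]1[C@H](C(S[C@@H]1C[N+:7]3(CCC[CH2:5]3)[C@H](/C=C/c3oncc3)C1)=C2C(O)=O)C.[Br-:2]`

B: What is there to read off the drawing?

A: N7 is a ring nitrogen and carries a four-carbon chain with bromine on its terminal carbon, C5. One of the ring carbons bonded to N7 bears the vinyl group. N7-C5 forms and C5-Br2 breaks. The product has a positive charge on N7, beside a bromide anion.

A: As drawn, the step is a displacement of bromide by an amine of the same chain, which closes a ring.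

B: What did the forecaster make of the barrier?

A: It reasoned that a neutral molecule must separate charge here. It thought that only their mutual attraction would hold the two ions together. It judged this to be the decisive feature.

B: Did it see anything to offset that?

A: It judged that bromide as a good leaving group and the tertiary amine as a strong nucleophile would moderate the cost. It expected little hindrance at a primary carbon.

B: And the tether?

A: The forecaster thought the tether would prevent a linear approach and add a small penalty.

B: What about the two bonds at the transition state?

A: The forecaster reasoned that C5-Br2 would stretch to build the charge separation. It expected N7-C5 to stay above its final length, and it thought the ring constraint would favour a compact contact.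

B: Good, so how large is the barrier?

A: Gas-phase electronic energy is meant, counted from the starting minimum, save where noted. OrbMol v2 (a neural network potential) provided energies and geometries. The calculation arrives at a 25.3 kcal/mol barrier. The blind guess of 23.0 kcal/mol for the barrier came out 2.3 kcal/mol too low. One initial conformer lies behind the barrier.

B: And the two sides of the step against each other?

A: The step has a 4.5 kcal/mol reaction energy between the minima at either end, where the products lie together as an ion pair.

B: Now the forming bond, N7-C5.

A: GFN2-xTB gave the bond orders, of Wiberg's kind. The product has N7-C5 of length 1.51 Å at the path's product end. Next comes a bond order of 0.35 for N7-C5 in the transition state, with an N7-C5 separation of 2.00 Å at the saddle. The forecast of 2.05 Å for N7-C5 proved 0.05 Å too long.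

B: And the bond to bromine?

A: The reactant has a C5-Br2 separation of 1.96 Å at the reactant end. The optimised structure of the saddle point then has a bond order of 0.53 for C5-Br2 in the transition structure, with C5-Br2 at 2.52 Å at the saddle. The forecast of 2.55 Å for C5-Br2 turned out 0.03 Å too long. The potential imitates ωB97M-V/def2-TZVPD. The uphill reaction energy belongs to the gas phase. A polar solvent stabilises the ammonium and bromide ions, and there such a ring closure runs downhill.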